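Start with what is drawn. The acetoxymethyl reaction is `CC(=O)OC[C:4](=[O:7])[CH:1]=[C:5]=[O:2].[CH:8]#[CH:9]>>CC(=O)OC[c:4]1[o:7][cH:8][cH:9][c:5](=[O:2])[cH:1]1`. The isopropoxy member uses `CC(C)O[C:4](=[O:7])[CH:1]=[C:5]=[O:2]` with the same acetylene, `C#C`, and gives `CC(C)O[c:4]1[cH:1][c:5](=[O:2])[cH:9][cH:8][o:7]1`. In both ketene partners C4 is a carbonyl carbon bonded to O7 and C1, and C1 links C4 to the ketene carbon C5, which carries O2.

The only difference is the group on C4. In the acetoxymethyl member C4 carries a methylene, and the ester group hangs on that methylene. In the isopropoxy member C4 carries the isopropoxy oxygen directly.

Two bonds form, O7-C8 and C5-C9, and both products are drawn with a six-membered ring. C4 itself gets no new bond partner, but it stands next to O7, one end of the new ring. The varied group therefore sits one atom away from a forming bond.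

The forecaster pictured the ketene partner as a four-atom diene running from O7 to C5, with acetylene as the dienophile. It reasoned that acetylene would bring no activation of its own, and that the electron demand of the diene would control the barrier. The forecaster expected the acetoxymethyl group to behave much like a plain alkyl group with a mild inductive pull. The ketene should then keep its full electrophilic character. For the isopropoxy member, the forecaster reasoned that the oxygen lone pair would conjugate into the carbonyl and stabilize the starting material. It thought that this delocalization would be partly sacrificed on the way to the transition state. The forecaster argued that the donor would also raise the energy of the accepting orbital and weaken the interaction at C5. It concluded that the isopropoxy member should react more slowly. The forecaster reasoned that the donor would act directly on a reacting atom and not through a spacer, and it judged the size of the gap from that.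

Now the energies. What follows is electronic energy at ωB97M-V/def2-TZVP on geometries from B3LYP-D3(BJ)/def2-SVP in the gas phase wherever nothing else is named, with each barrier counted from the separated molecules. The blind forecast that the acetoxymethyl member would have the lower barrier holds: the barrier in electronic energy above the separated molecules at ωB97M-V/def2-TZVP//B3LYP-D3(BJ)/def2-SVP in the gas phase for the acetoxymethyl member, 22.5 kcal/mol, is lower than that for the isopropoxy member, 25.5 kcal/mol. The blind forecast of 3.0 kcal/mol for the gap by which the acetoxymethyl member would lie below the other, both barriers taken in electronic energy above the separated molecules at ωB97M-V/def2-TZVP//B3LYP-D3(BJ)/def2-SVP in the gas phase, came out exactly right, which counts as a hit. Going through the pair once in the calculation, the barrier in electronic energy above the separated molecules at ωB97M-V/def2-TZVP//B3LYP-D3(BJ)/def2-SVP in the gas phase of the isopropoxy member lies 3.0 kcal/mol above that of the acetoxymethyl member.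

Next, the transition state of each member. The bond orders are of Wiberg's kind, in the IAO basis, at B3LYP-D3(BJ)/def2-SVP. The varied group stands on C4, and C4 is bonded to O7. The bond to ask about is O7-C8, then C5-C9, then how evenly the two move. The two members are about the same in the mean share of their change in bond order that the two forming bonds have made, the share of its change in bond order that O7-C8 has made, the share of its change in bond order that C5-C9 has made and the synchronicity, all at the transition state. On the position along the path, the transition state is early in both members.

At the product end of the step, the reaction energy in electronic energy between the separate, relaxed molecules of the two sides at ωB97M-V/def2-TZVP//B3LYP-D3(BJ)/def2-SVP in the gas phase for the isopropoxy member, -43.9 kcal/mol, is higher than that for the acetoxymethyl member, -56.4 kcal/mol. One last entry on the two barriers: the barrier in electronic energy above the separated molecules at B3LYP-D3(BJ)/def2-SVP in the gas phase for the isopropoxy member, 17.4 kcal/mol, is higher than that for the acetoxymethyl member, 15.9 kcal/mol.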